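`Cl[C:2]#[N+:3][O-:7].CCOC(=O)[C:9]#[CH:6]`

What sits at the reacting atoms? Chlorine sits on C2, and C2 is triply bonded to N3. N3 carries the positive formal charge and O7 the negative one. On the other partner, C9 bears the ethyl ester group and C6 bears hydrogen. I write the step down: `Cl[C:2]#[N+:3][O-:7].CCOC(=O)[C:9]#[CH:6]>>CCOC(=O)[c:9]1[o:7][n:3][c:2](Cl)[cH:6]1`. The step drawn here, read from left to right, is a 1,3-dipolar cycloaddition of a nitrile oxide to an alkyne. I count the new bonds. C2-C6 forms and O7-C9 forms, so two bonds form. The ring closes through C2, N3, O7, C9 and C6, which makes five atoms.

How high should the climb be? The forecaster reasoned that the ester group would pull electrons from the triple bond. It expected this to make the alkyne a good partner for a nucleophilic dipole and to shrink the barrier. The forecaster judged that the chlorine on C2 would add little cost. It expected both linear partners to meet at an early, loose transition state.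

And the far end of the step? The forecaster reasoned that two pi bonds would be traded for two sigma bonds. It expected the delocalization of the new ring to add further stabilization.

Now I fix my terms. The setting, unless another is named: electronic energy, ωB97M-V/def2-TZVP//B3LYP-D3(BJ)/def2-SVP, the gas phase, with a barrier measured from the separated molecules. The calculation gives an 8.9 kcal/mol barrier above the separated molecules, in electronic energy at ωB97M-V/def2-TZVP//B3LYP-D3(BJ)/def2-SVP in the gas phase. The blind forecast of 10.0 kcal/mol for the barrier in electronic energy above the separated molecules at ωB97M-V/def2-TZVP//B3LYP-D3(BJ)/def2-SVP in the gas phase came out 1.1 kcal/mol too high, which counts as a hit.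

I start from that bare number and add one term at a time. Zero-point energy comes first, and I get a 9.4 kcal/mol barrier above the separated molecules, in electronic energy with zero-point energy at ωB97M-V/def2-TZVP//B3LYP-D3(BJ)/def2-SVP in the gas phase. The enthalpy of activation is the heat content of the saddle point minus that of the starting molecules, with vibrations and thermal motion included. For this step I find an 8.7 kcal/mol barrier above the separated molecules, in enthalpy at ωB97M-V/def2-TZVP//B3LYP-D3(BJ)/def2-SVP in the gas phase. Free energy is next, and here the step has a 22.1 kcal/mol barrier above the separated molecules, in free energy (harmonic, 1 atm) at ωB97M-V/def2-TZVP//B3LYP-D3(BJ)/def2-SVP in the gas phase. At B3LYP-D3(BJ)/def2-SVP in the gas phase, free energy (harmonic, 1 atm) in place of electronic energy raises the barrier, counted from the separated molecules, by 13.2 kcal/mol. Now the low modes: their treatment brings a 21.8 kcal/mol barrier above the separated molecules, in free energy (low modes after Grimme, 1 atm) at ωB97M-V/def2-TZVP//B3LYP-D3(BJ)/def2-SVP in the gas phase. The standard state remains. With harmonic modes I read a 20.2 kcal/mol barrier above the separated molecules, in free energy (harmonic, 1 M) at ωB97M-V/def2-TZVP//B3LYP-D3(BJ)/def2-SVP in the gas phase. With the low-mode treatment I settle on a 19.9 kcal/mol barrier above the separated molecules, in free energy (low modes after Grimme, 1 M) at ωB97M-V/def2-TZVP//B3LYP-D3(BJ)/def2-SVP in the gas phase.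

From where do I count? A second start brings a 13.5 kcal/mol barrier above the complex of the two partners, in electronic energy at ωB97M-V/def2-TZVP//B3LYP-D3(BJ)/def2-SVP in the gas phase. The free-energy count from there stands at a 14.8 kcal/mol barrier above the complex of the two partners, in free energy (low modes after Grimme, 1 M) at ωB97M-V/def2-TZVP//B3LYP-D3(BJ)/def2-SVP in the gas phase. Counted from the complex of the two partners the barrier in electronic energy at B3LYP-D3(BJ)/def2-SVP in the gas phase is 6.7 kcal/mol higher than counted from the separated molecules. Keep basis-set superposition in mind: with a double-zeta basis, partners that sit close use each other's basis functions, so the complex and the saddle point both come out a few kcal/mol too low relative to the separated molecules.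

Where does the step lead? It ends at the ring `CCOC(=O)c1cc(Cl)no1`. The blind forecast of -75.0 kcal/mol for the reaction energy in electronic energy between the separate, relaxed molecules of the two sides at ωB97M-V/def2-TZVP//B3LYP-D3(BJ)/def2-SVP in the gas phase came out 22.8 kcal/mol too high. The step has a reaction energy that comes to -97.8 kcal/mol between the separate, relaxed molecules of the two sides, in electronic energy at ωB97M-V/def2-TZVP//B3LYP-D3(BJ)/def2-SVP in the gas phase. I find a reaction energy that comes to -93.2 kcal/mol between the minima at the two ends of the path, in electronic energy at ωB97M-V/def2-TZVP//B3LYP-D3(BJ)/def2-SVP in the gas phase. I also note a reaction energy that comes to -87.0 kcal/mol between the minima at the two ends of the path, in electronic energy at B3LYP-D3(BJ)/def2-SVP in the gas phase.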